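`N#C[C:3]1=[C:1](C#N)[C@H:5]2[CH2:9][CH2:10][C@@H:7]1[CH:11]=[C:6]2C(=O)C(F)(F)F`

The bridgehead carbons C5 and C7 each carry one hydrogen and are tied to each other by a two-carbon bridge, C9 and C10, which bears hydrogens alone. Next to C5 stand C1, with a cyano group, and C6, with a trifluoroacetyl group. Next to C7 stand C3, with the second cyano group, and C11, with a hydrogen.

What do these atoms do? The step as drawn is `N#C[C:3]1=[C:1](C#N)[C@H:5]2[CH2:9][CH2:10][C@@H:7]1[CH:11]=[C:6]2C(=O)C(F)(F)F>>N#C[c:3]1[c:1](C#N)[cH:5][c:6](C(=O)C(F)(F)F)[cH:11][cH:7]1.[CH2:9]=[CH2:10]`. The step drawn here, read from left to right, is a retro-Diels-Alder loss of an alkene from a bicyclooctadiene to an arene. C5-C9 and C7-C10 break, and C10-C9 rises to a double bond in the ethylene that leaves.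

How hard should this be? The forecaster reasoned that both bridge bonds would have to stretch before the new arene paid anything back. It thought that the three acceptor groups would lower the barrier slightly.

Which way should the energy go overall? The forecaster judged that forming the arene would outweigh the loss of two sigma bonds. It expected a downhill step in electronic energy.

How high is the saddle point? Unless something else is named, an energy here is an electronic energy at ωB97M-V/def2-TZVP on geometries from B3LYP-D3(BJ)/def2-SVP in the gas phase, and a barrier is counted from the reactant at its lowest located minimum. The calculation finds a barrier of 37.0 kcal/mol in electronic energy above the reactant at its lowest located minimum at ωB97M-V/def2-TZVP//B3LYP-D3(BJ)/def2-SVP in the gas phase. The blind forecast of 36.0 kcal/mol for the barrier in electronic energy above the reactant at its lowest located minimum at ωB97M-V/def2-TZVP//B3LYP-D3(BJ)/def2-SVP in the gas phase lies 1.0 kcal/mol under the calculated value and counts as a hit.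

What becomes of that height in other kinds of energy? Zero-point energy comes first, with a barrier of 34.0 kcal/mol in electronic energy with zero-point energy above the reactant at its lowest located minimum at ωB97M-V/def2-TZVP//B3LYP-D3(BJ)/def2-SVP in the gas phase. The enthalpy of activation is the enthalpy of the saddle point minus the enthalpy of the reactant at a given temperature. For this quantity the calculation has a barrier of 34.4 kcal/mol in enthalpy above the reactant at its lowest located minimum at ωB97M-V/def2-TZVP//B3LYP-D3(BJ)/def2-SVP in the gas phase. Free energy comes next, with a barrier of 33.8 kcal/mol in free energy (harmonic, 1 atm) above the reactant at its lowest located minimum at ωB97M-V/def2-TZVP//B3LYP-D3(BJ)/def2-SVP in the gas phase. Treating the low modes separately brings a barrier of 33.7 kcal/mol in free energy (low modes after Grimme, 1 atm) above the reactant at its lowest located minimum at ωB97M-V/def2-TZVP//B3LYP-D3(BJ)/def2-SVP in the gas phase. A new standard state brings a barrier of 33.8 kcal/mol in free energy (harmonic, 1 M) above the reactant at its lowest located minimum at ωB97M-V/def2-TZVP//B3LYP-D3(BJ)/def2-SVP in the gas phase. With both treatments in place, the calculation has a barrier of 33.7 kcal/mol in free energy (low modes after Grimme, 1 M) above the reactant at its lowest located minimum at ωB97M-V/def2-TZVP//B3LYP-D3(BJ)/def2-SVP in the gas phase.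

What do other levels make of the same geometries? The barrier in electronic energy above the reactant at its lowest located minimum in the gas phase, always with the saddle point and the minima on both sides as optimised at B3LYP-D3(BJ)/def2-SVP, comes to 30.9 kcal/mol at B3LYP-D3(BJ)/def2-SVP, 30.6 kcal/mol at B3LYP-D3(BJ)/6-31G(d), 35.3 kcal/mol at PBE0-D3(BJ)/def2-TZVP, 38.0 kcal/mol at ωB97X-D/6-311+G(d,p) and 37.0 kcal/mol at ωB97M-V/def2-TZVP. Three comparisons go back to the level of the geometries. For the first of them, set against B3LYP-D3(BJ)/def2-SVP, B3LYP-D3(BJ)/6-31G(d)//B3LYP-D3(BJ)/def2-SVP moves the barrier, counted from the reactant at its lowest located minimum, by 0.3 kcal/mol, which counts as about the same, both in electronic energy in the gas phase. For the second, set against B3LYP-D3(BJ)/def2-SVP, PBE0-D3(BJ)/def2-TZVP//B3LYP-D3(BJ)/def2-SVP raises the barrier, counted from the reactant at its lowest located minimum, by 4.4 kcal/mol, both in electronic energy in the gas phase. For the third, set against B3LYP-D3(BJ)/def2-SVP, ωB97X-D/6-311+G(d,p)//B3LYP-D3(BJ)/def2-SVP raises the barrier, counted from the reactant at its lowest located minimum, by 7.1 kcal/mol, both in electronic energy in the gas phase.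

Where does the step lead? The path ends with a reaction energy in electronic energy between the minima at the two ends of the path at ωB97M-V/def2-TZVP//B3LYP-D3(BJ)/def2-SVP in the gas phase that comes to 6.7 kcal/mol. The level of the geometries has a reaction energy in electronic energy between the minima at the two ends of the path at B3LYP-D3(BJ)/def2-SVP in the gas phase that comes to 2.7 kcal/mol. The separated molecules show a reaction energy in electronic energy between the separate, relaxed molecules of the two sides at ωB97M-V/def2-TZVP//B3LYP-D3(BJ)/def2-SVP in the gas phase that comes to 10.4 kcal/mol. The blind forecast of -15.0 kcal/mol for the reaction energy in electronic energy between the separate, relaxed molecules of the two sides at ωB97M-V/def2-TZVP//B3LYP-D3(BJ)/def2-SVP in the gas phase lies 25.4 kcal/mol under the calculated value.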